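On seeing `C[C:9](C)([OH:6])[CH2:1][C:4](=O)O` drawn beside `[CH2:1]=[C:9](C)C` and `O=[C:4](O)[OH:6]`, the forecaster thought of a hydroxyl group that would swing across from one carbon to another. The structures themselves say which atoms take part. O6 is the hydroxyl oxygen on C9, the carbon that also carries two methyl groups. C1 is the methylene carbon next to it, and C4 is the carboxyl carbon. In the labelled form the step is `C[C:9](C)([OH:6])[CH2:1][C:4](=O)O>>C[C:9](C)=[CH2:1].O=[C:4](O)[OH:6]`. C4-O6 forms, C1-C4 breaks, C9-O6 breaks, and C9-C1 rises to a double bond. The four reacting atoms close a ring of four at the transition state.

How high would such a ring stand? The forecaster reasoned that a four-membered cyclic arrangement of this kind would overlap poorly. It expected the barrier to be set by this poor overlap.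

What would the substituents do? The forecaster argued that the two methyl groups should steady positive charge building at the tertiary carbon as its bond to oxygen stretches. The forecaster held that the carboxyl carbon would accept the incoming oxygen readily. It reasoned also that this carbon would be giving up its bond to the methylene carbon in the same motion, so that the help should be limited.

What lengths would come of that? The forecaster expected the breaking bond from the tertiary carbon to oxygen to be considerably stretched at the saddle point. The new bond from oxygen to the carboxyl carbon was expected to be only partly made there.

Where on the path would the saddle point lie? The forecaster judged that bond making and bond breaking would both stand near their midpoint, so that the transition state should be central.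

Now the geometry. The calculation gives a saddle point with a single imaginary frequency of 515i cm-1, and the path runs in one stage. The distances in the ring come out as 1.53 Å for C4-O6 and 1.72 Å for C1-C4 and 2.10 Å for C9-O6 at the transition state. For reference, the calculation gives C9-O6 at 1.42 Å at the reactant end of the path and C1-C4 at 1.51 Å. The new bond ends as C4-O6 at 1.34 Å at the product end of the path.

How far has each bond gone? A convention is needed here: by bond order is meant the Wiberg bond order in the IAO basis, by charge the IAO charge, at B3LYP-D3(BJ)/def2-SVP. According to the calculation, C9-O6 stands at 74% of its change in bond order at the transition state, and C4-O6 stands at 67% of its change in bond order. For the carbon-carbon bond, C1-C4 stands at 33% of its change in bond order. The calculation finds that on average the three forming and breaking bonds stand at 58% of their change in bond order. As for the sequence, along the path C4-O6 and C9-O6 change together, and along the path C9-O6 changes before C1-C4.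

Does charge build up on the tertiary carbon? The calculation gives C9 with a charge of 0.26 e at the reactant end of the path and then C9 with a charge of 0.28 e at the transition state.

What moves in the imaginary mode? In the calculated mode, C9-O6 makes up 43% of the stretching of the three forming and breaking bonds in the imaginary mode, and C1-C4 makes up 37% of the stretching of the three forming and breaking bonds in the imaginary mode.

How high is the climb? One convention comes beforehand: energies are given in electronic energy at ωB97M-V/def2-TZVP//B3LYP-D3(BJ)/def2-SVP in the gas phase, unless something else is named, and a barrier is counted from the minimum at the reactant end of the path. The calculation gives a barrier of 67.3 kcal/mol in electronic energy above the minimum at the reactant end of the path at ωB97M-V/def2-TZVP//B3LYP-D3(BJ)/def2-SVP in the gas phase. Across the whole step it gives a reaction energy of 13.2 kcal/mol in electronic energy between the minima at the two ends of the path at ωB97M-V/def2-TZVP//B3LYP-D3(BJ)/def2-SVP in the gas phase.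

The verdicts can now be taken one at a time. On the height of the saddle point, the blind forecast of 55.0 kcal/mol for the barrier in electronic energy above the minimum at the reactant end of the path at ωB97M-V/def2-TZVP//B3LYP-D3(BJ)/def2-SVP in the gas phase came out 12.3 kcal/mol too low.

On the new bond to oxygen, the blind forecast of 1.85 Å for C4-O6 at the transition state came out 0.32 Å too long.

On the breaking bond to oxygen, the forecast of 2.00 Å for C9-O6 came out 0.10 Å too short, which counts as a hit.

On the place of the saddle point along the path, the blind forecast that the transition state would be central holds: the transition state is central.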